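The forecaster thought at once of one pair of atoms in the structures: the ring nitrogen and the end of the azide chain beside it. The step as drawn is `Clc1ccc(-c2cc[c:2]([N:3]=[N+:9]=[N-:4])[n:1]c2)cc1>>Clc1ccc(-c2cc[c:2]3[n:3][n:9][n:4][n:1]3c2)cc1`. As drawn, from left to right, this step is an azide-tetrazole ring closure. C2 bears the azide chain of N3, N9 and N4, and N1 is the ring neighbour of C2. The drawn product has a five-membered ring with four nitrogens, fused onto the six-membered ring. N1-N4 is the one bond that forms, and no bond breaks.

The forecaster pictured N4 swinging onto N1 as the azide chain lost its linearity. The forecaster reasoned that a closure forming N1-N4 alone would be a simple step. The cost was expected to come from bending the chain toward the ring. A further cost should come from forcing the lone pair of N1 into bonding against the approaching, negatively polarized N4. The azide was also expected to give up part of its stabilization before the new ring could offer any in return. The forecaster judged the chlorophenyl group weakly electron-withdrawing, and it expected that group to raise the barrier slightly. The forecaster assumed that free energy would add little to the electronic barrier for a closure within one molecule. From these costs the forecaster inferred a figure for the barrier. It reasoned that the forming N1-N4 bond would lie on the way from the non-bonded approach distance to its final single-bond length, with the azide chain bent. The forecaster concluded that the transition state would be central.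

What follows is free energy (harmonic, 1 atm) at ωB97M-V/def2-TZVP on geometries from B3LYP-D3(BJ)/def2-SVP in the gas phase wherever nothing else is named, with each barrier counted from the minimum at the reactant end of the path. The saddle point of the closure has a single imaginary frequency of 268i cm-1, and the path has a single stage. The calculation gives the closure a barrier in free energy (harmonic, 1 atm) above the minimum at the reactant end of the path at ωB97M-V/def2-TZVP//B3LYP-D3(BJ)/def2-SVP in the gas phase that comes to 20.6 kcal/mol. The blind forecast of 23.0 kcal/mol for the barrier in free energy (harmonic, 1 atm) above the minimum at the reactant end of the path at ωB97M-V/def2-TZVP//B3LYP-D3(BJ)/def2-SVP in the gas phase was 2.4 kcal/mol too high. For the step as a whole, the computed balance is a reaction energy of -2.0 kcal/mol in free energy (harmonic, 1 atm) between the minima at the two ends of the path at ωB97M-V/def2-TZVP//B3LYP-D3(BJ)/def2-SVP in the gas phase.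

Geometry comes next. The optimised structures show N1-N4 measuring 1.35 Å at the product end of the path, set against N1-N4 measuring 1.97 Å at the transition state. The forecast of 1.95 Å for N1-N4 was 0.02 Å too short, which counts as a hit. By bond order is meant the Wiberg bond order in the IAO basis, by charge the IAO charge, at B3LYP-D3(BJ)/def2-SVP. The three changing bonds of the saddle point carry a bond order of 0.45 for N1-N4 at the transition state, a bond order of 1.19 for C2-N3 and a bond order of 2.09 for N9-N4. The remaining question is the position of the saddle point along the path. N1-N4 stands at 37% of its change in bond order. The blind forecast that the transition state would be central does not hold: the transition state is early.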